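`C=C(/[C:2](N)=[CH:7]\O)[NH:3]C`

The bonds at stake are N3-C7, to be made, and C2-C7, a double bond to be reduced to a single bond, in the step `C=C(/[C:2](N)=[CH:7]\O)[NH:3]C>>C=C1[C-:2](N)[C@H:7](O)[N@@H+:3]1C`. The class of this step gathers steps that start from one molecule, drawn from a public data set and recomputed alike, in each of which, as here, a carbon-nitrogen bond forms and a carbon-carbon double bond becomes a single bond. Of a structure only the changing bonds, and which of them have an atom in common, decide on membership; 10 non-hydrogen atoms is the largest member's size.

What is the reactant? It is an open chain of four carbons with two double bonds. A methylene end is doubly bonded to an unlabelled carbon, that carbon is singly bonded to C2, and C2 is doubly bonded to C7.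

What sits at the reacting atoms? N3 is an amine nitrogen on the unlabelled carbon, and it bears one hydrogen and a methyl group. C2 bears an amino group. C7, the end of the chain, bears one hydrogen and a hydroxyl group.

Which atoms does the new bond join? N3-C7 forms between the amine nitrogen and the hydroxyl-bearing carbon, and C2-C7 drops to a single bond.

What is new in the product? A four-membered ring now runs through N3, C7, C2 and the unlabelled carbon, with the methylene group outside it. N3 carries a formal positive charge, C2 carries a formal negative charge, and C7 is a stereocentre.

Counted from the minimum at the reactant end of the path: electronic energies, gas phase, geometries from B3LYP-D3(BJ)/def2-SVP throughout. 64.6 kcal/mol at B3LYP-D3(BJ)/def2-SVP, 63.6 kcal/mol at ωB97M-V/def2-TZVP: this step's barrier moves by -1.0 kcal/mol between the two. The 96 steps of its class computed alike show -0.5 kcal/mol in the median for that change, eight of ten between -3.4 kcal/mol and +2.8 kcal/mol: this step lies inside that span. In the median the class hardly moves, by -0.5 kcal/mol: what matters is the allowance; take the barrier at B3LYP-D3(BJ)/def2-SVP of a next step computed alike and add the median of its class; the barrier at ωB97M-V/def2-TZVP should lie within 3.3 kcal/mol of that: of the steps counted, eight of ten or more bear that out. With nothing added this step's barriers at B3LYP-D3(BJ)/def2-SVP and at ωB97M-V/def2-TZVP lie 1.0 kcal/mol apart; the sum with the median, 64.1 kcal/mol, is 0.5 kcal/mol off, within the allowance. The 96 steps counted include this step.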